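`CC(=O)/[CH:9]=[N+:3](\C)[CH2-:6].FC(F)(F)[CH:1]=[CH2:7]`

What does exchanging the group on C1 of the alkene do to the barrier and the transition state of its cycloaddition with `[CH2-:6]/[N+:3](C)=[CH:9]/[C:2](C)=O`?

The single change is that group: trifluoromethyl in `[CH2:7]=[CH:1]C(F)(F)F`, cyanomethyl in `[CH2:7]=[CH:1]CC#N`. In the trifluoromethyl member, the carbon bound to C1 carries three fluorines; in the cyanomethyl member, it is a methylene carbon that carries the cyano group. Both reactions start from `[CH2-:6]/[N+:3](C)=[CH:9]/[C:2](C)=O`, with C6, N3 and C9 as its reacting chain and an acetyl group on C9. The whole step reads `CC(=O)/[CH:9]=[N+:3](\C)[CH2-:6].FC(F)(F)[CH:1]=[CH2:7]>>CC(=O)[C@@H:9]1[N:3](C)[CH2:6][C@H:1](C(F)(F)F)[CH2:7]1` for the trifluoromethyl member. C6-C1 forms and C9-C7 forms in the same step, while C7-C1 and N3-C9 each drop to a single bond. The varied group therefore stands directly on an atom that gains a bond, and one atom away from C7, which gains the other. Two questions are open. How high is each barrier, and what happens to each new bond at the transition state?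

For the energies, the level is ωB97M-V/def2-TZVP//B3LYP-D3(BJ)/def2-SVP in the gas phase and the energies are given in electronic energy, unless something else is named; a barrier is counted from the separated molecules. In the calculation, from the trifluoromethyl member to the cyanomethyl member the barrier in electronic energy above the separated molecules at ωB97M-V/def2-TZVP//B3LYP-D3(BJ)/def2-SVP in the gas phase goes up by 3.2 kcal/mol, from -0.6 kcal/mol to 2.6 kcal/mol.

The group stands on C1, and the new bond at that atom is C6-C1. How long is this bond in each member? C6-C1 at the transition state of the trifluoromethyl member, 2.38 Å, is longer than that bond at the transition state of the cyanomethyl member, 2.28 Å.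

The next bond to ask about is C9-C7, at the far end of the alkene. For the progress of a bond, bond orders are Wiberg bond orders in the IAO basis, at B3LYP-D3(BJ)/def2-SVP. Across the pair, the two members are about the same in the C9-C7 distance and the mean share of their change in bond order that the two forming bonds have made, all at the transition state.

Now the two new bonds within each member. C9-C7 at the transition state of the trifluoromethyl member, 2.39 Å, and C6-C1, 2.38 Å, are about the same, and C6-C1 and C9-C7 are about equally far along at the transition state of the trifluoromethyl member. In the other reaction, C9-C7 at the transition state of the cyanomethyl member, 2.42 Å, is longer than C6-C1, 2.28 Å.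

How evenly do the two bonds develop? The synchronicity at the transition state of the cyanomethyl member, 0.89, is smaller than that at the transition state of the trifluoromethyl member, 0.99.

At what point of the path do these structures stand? Here the transition state is early in both members.

Where does the step end? The reaction energy in electronic energy between the separate, relaxed molecules of the two sides at ωB97M-V/def2-TZVP//B3LYP-D3(BJ)/def2-SVP in the gas phase for the trifluoromethyl member, -62.4 kcal/mol, and that for the cyanomethyl member, -61.8 kcal/mol, are about the same.

For the same two members on the geometries' own footing, the barrier in electronic energy above the separated molecules at B3LYP-D3(BJ)/def2-SVP in the gas phase for the cyanomethyl member, -1.0 kcal/mol, is higher than that for the trifluoromethyl member, -4.7 kcal/mol.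

And how does the C6-C1 distance at the transition state go with the barrier in this pair?

In this pair the lower barrier in electronic energy above the separated molecules at ωB97M-V/def2-TZVP//B3LYP-D3(BJ)/def2-SVP in the gas phase goes with the longer C6-C1 distance at the transition state.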